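The pentafluorophenyl member is `C[C:2]#[CH:4].Fc1c(F)c(F)c([S:5][OH:6])c(F)c1F>>C[C:2](=[CH2:4])[S@:5](c1c(F)c(F)c(F)c(F)c1F)=[O:6]`, and the cyclopentyl member is `C[C:2]#[CH:4].C1CCC([S:5][OH:6])C1>>C[C:2](=[CH2:4])[S@:5](C1CCCC1)=[O:6]`.

Read from left to right, both reactions drawn here are of one class: each is a syn addition of a sulfenic acid to an alkyne over five centres, giving the vinyl sulfoxide.

Both members start from the same alkyne, propyne. C4 is its end carbon and holds one hydrogen; C2 is its inner carbon and holds the methyl group. The partner in each case is a sulfenic acid: S5 carries O6, O6 carries the acidic hydrogen H6, and S5 also carries one carbon group. The bond changes are the same in both members. Two bonds form and one breaks: C4-H6 forms, C2-S5 forms and O6-H6 breaks. C4-C2, drawn triple in propyne, drops to a double bond. The sulfur-oxygen bond stays in place, drawn single in the acid and double in the product.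

One group is changed, and that is the group on S5. In the pentafluorophenyl member it is a benzene ring with fluorine on each of the five carbons that are free of sulfur. In the cyclopentyl member it is a saturated ring of five carbons, joined to sulfur through one of them. Either way the group stands directly on S5, an atom that gains a bond, and its own bonds stay as drawn.

Each product is a vinyl sulfoxide. C2 bears the methyl group and S5, C4 is a methylene end with the former H6 as one of its two hydrogens, and S5 bears O6 and the ring group.

All barriers here come from one level, B3LYP-D3(BJ)/def2-SVP, in the gas phase; both members' barriers are counted from the separated molecules; which barrier is the lower is said only for gaps over 1.0 kcal/mol; one set of geometries, from B3LYP-D3(BJ)/def2-SVP, serves both kinds of energy, and the harmonic frequencies come from there too; to get the zero-point-corrected energy, the harmonic vibrations' zero-point energy is added to the electronic energy.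

In electronic energy one finds a barrier of 10.5 kcal/mol for the pentafluorophenyl member and of 7.5 kcal/mol for the cyclopentyl member: the two lie 3.0 kcal/mol apart, and the cyclopentyl member has the lower barrier.

In the zero-point-corrected energy the calculation gives 8.6 kcal/mol for the pentafluorophenyl member and 6.1 kcal/mol for the cyclopentyl member: the two lie 2.5 kcal/mol apart, and the cyclopentyl member has the lower barrier.

The change from electronic energy to the zero-point-corrected energy moves the pentafluorophenyl member's barrier by -1.9 kcal/mol and the cyclopentyl member's by -1.4 kcal/mol: the gap (the cyclopentyl member's barrier less the pentafluorophenyl member's) goes from -3.0 kcal/mol to -2.5 kcal/mol and so moves by 0.5 kcal/mol.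

Among 270 counted pairs that 194 reactions of the class form, 1.3 kcal/mol is the median size of a barrier's move and 0.2 kcal/mol that of a gap's; eight of ten gaps move by 0.4 kcal/mol or less; where the gap is called in electronic energy, in 116 pairs, the order holds in the zero-point-corrected energy in 110, turns in none and is too close to call in 6; the count takes in this pair too.

Turning to a further pair of the class, carry the gap over from electronic energy to the zero-point-corrected energy unchanged and allow 0.4 kcal/mol, which covers eight cases of ten; a single barrier is another matter: its median move, 1.3 kcal/mol, is at least twice the gap's, 0.2 kcal/mol; none of these numbers says how accurate the harmonic treatment is.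

For this pair the gap's move is 0.5 kcal/mol: beyond the 0.4 kcal/mol that covers eight cases of ten; and the order stands: the lower barrier is the cyclopentyl member's in electronic energy and in the zero-point-corrected energy.

How often such an estimate holds was counted on some computed cases of the class; for further cases it may hold less often.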